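Which bonds have to break, and which have to form, in `Fc1ccccc1[C@H:7]1[CH2:11][C@H:4]2[CH:10]=[CH:6][C@@H:5]1[CH:3]=[CH:1]2>>Fc1ccccc1[CH:7]=[CH2:11].[cH:4]1[cH:10][cH:6][cH:5][cH:3][cH:1]1`?

As drawn, from left to right, this step is a retro-Diels-Alder loss of an alkene from a bicyclooctadiene to an arene.

Two bonds break: C4-C11 and C5-C7. The drawing marks no bond as forming between atoms that are unbonded on the left. What is new on the product side lies in bonds that already exist.

What is the molecule on the left? `Fc1ccccc1[C@H:7]1[CH2:11][C@H:4]2[CH:10]=[CH:6][C@@H:5]1[CH:3]=[CH:1]2` is the bicyclooctadiene, with C4 and C5 as its bridgeheads. Three bridges span them: C10 and C6, joined by a double bond; C1 and C3, joined by a double bond; and C11 and C7, joined by a single bond.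

What becomes of the saturated bridge? It turns into `[CH2:11]=[CH:7]c1ccccc1F`, the alkene of the step, and C7-C11 rises to a double bond.

What becomes of the remaining ring atoms? C4, C10, C6, C5, C3 and C1 make up `[cH:4]1[cH:10][cH:6][cH:5][cH:3][cH:1]1`, the arene. C4-C10, C4-C1, C6-C5 and C5-C3 gain double-bond character. C10-C6 and C3-C1, drawn double on the left, are ring bonds of the arene on the right.

What sits at the reacting atoms? C7 carries one hydrogen and a phenyl ring, whose fluorine stands on the carbon next to the point of attachment. C11 is a methylene carbon. C4 and C5 each carry one hydrogen. The breaking bond C5-C7 therefore ends at the substituted carbon, and the breaking bond C4-C11 at the methylene. C4, C5 and C7 are drawn with stereo marks on the left, and the right side has none.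

A single level serves throughout, B3LYP-D3(BJ)/def2-SVP in the gas phase, for geometries and harmonic frequencies too; throughout this class one molecule becomes two; both reaction energies are taken between the separate, relaxed molecules of the two sides, the reactant side's energy being taken off the product side's; each species counts as an ideal gas at 1 atm, 298.15 K. This step has an electronic reaction energy of -8.1 kcal/mol; in free energy it stands at -24.2 kcal/mol: a correction of -16.1 kcal/mol. -13.6 kcal/mol is the entropy term by itself: splitting one molecule into two trades vibration for translation and rotation; the remaining -2.5 kcal/mol of the correction comes from zero-point energy and thermal enthalpy.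

Leaving the class aside and counting all 8,144 computed steps in which one molecule becomes two, none larger than 24 non-hydrogen atoms, -15.1 kcal/mol is the median correction, and from -17.1 kcal/mol to -13.3 kcal/mol lie four in five; for a similar step of a class not counted here: take 15.1 kcal/mol off its electronic reaction energy; margin 2.0 kcal/mol. The margin is too narrow for some kinds of splitting, though, which take off about 18 kcal/mol.

Among 149 counted steps of this class the median correction is -16.5 kcal/mol; -17.0 kcal/mol to -15.8 kcal/mol holds four in five; this step's own correction lies inside that range. For a further step of the class: take 16.5 kcal/mol off its electronic reaction energy to obtain the one in free energy; margin 0.7 kcal/mol, as far as that range reaches from the median; a margin here is on the correction alone, not on the reaction energy's own accuracy.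

For this step the coarser estimate is -23.2 kcal/mol, the computed value -24.2 kcal/mol: 1.0 kcal/mol away, inside the coarser rule's margin of 2.0 kcal/mol. By the class's rule the estimate is -8.1 kcal/mol less 16.5 kcal/mol, or -24.6 kcal/mol: a gap of 0.4 kcal/mol to the computed -24.2 kcal/mol, inside that rule's margin of 0.7 kcal/mol; here the class's rule comes nearer.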